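Bonds to make and break, read off `C/[N+:3]([O-:6])=[CH:1]/C#N.CCN(C)[C:7]#[N:9]>>CCN(C)[C:7]1=[N:9][C@H:1](C#N)[N:3](C)[O:6]1`: C1-N9 and O6-C7 are the new ones, and no bond is drawn as broken outright. The step drawn here, read from left to right, is a 1,3-dipolar cycloaddition of a nitrone to a cyano group. Notes on the nitrone: C1 is double-bonded to N3 and carries one hydrogen and a cyano group. N3 also bears a methyl group and O6, with the formal positive charge on N3 and the formal negative charge on O6. The partner is a cyanamide. Its cyano carbon C7 sits on an amine nitrogen bearing one methyl and one ethyl group, and C7 is triple-bonded to N9; this is the cyano group that reacts. C1-N3 drops to a single bond. N9-C7 drops to a double bond. The product has a five-membered ring of O6, C7, N9, C1 and N3, and no formal charges. C1 is a stereocentre there, with its hydrogen, its cyano group, N3 and N9 around it. C7 ends up with the amine nitrogen, O6 and N9 as neighbours. A barrier is counted from the separated molecules; the level is B3LYP-D3(BJ)/def2-SVP throughout, and the kind of energy is electronic; nothing was optimised in a solvent model: the gas-phase geometries are kept, and the energy in such a model is computed on them as they are. From the gas phase to a conductor-like polarizable continuum model of acetonitrile this step's barrier goes from 9.7 kcal/mol to 17.0 kcal/mol; that makes a shift of +7.3 kcal/mol. Taking the 56 counted steps of the class together, the barrier shifts by a median of +4.1 kcal/mol, in eight of ten steps by +1.6 kcal/mol to +6.2 kcal/mol; this step is one of the counted; it lies above that span. When a further step of the class is taken up, add 4.1 kcal/mol to the value in the gas phase, and the result estimates that step's barrier in the conductor-like model of acetonitrile; the margin on that is 2.5 kcal/mol (so far does the span reach from its median); what the margin covers is the shift's spread among the counted steps, not a model's error; at 2.5 kcal/mol the margin is over half of the median's 4.1 kcal/mol: the rule says which way the barrier shifts rather than how far. Worked through for this step, 9.7 kcal/mol plus 4.1 kcal/mol equals 13.8 kcal/mol; in the conductor-like model of acetonitrile the calculation finds 17.0 kcal/mol; the two lie 3.2 kcal/mol apart, outside the margin; without the 4.1 kcal/mol of the rule the gap is 7.3 kcal/mol.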